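We start with the bonds to be made and broken, and here is the step on the board: `O=C1CC[N+:3](=[CH2:9])[N-:7]1.c1cncc(C[C:4]#[CH:5])c1>>O=C1CC[N:3]2[CH2:9][C:4](Cc3cccnc3)=[CH:5][N:7]12`. Two bonds form, C9-C4 and N7-C5, and no bond breaks in this drawing. C9-N3 drops to a single bond, and C4-C5 drops from triple to double. N3 carries the positive formal charge and N7 the negative one. Both charges are gone on the right, where N3, C9, C4, C5 and N7 make a new ring of five atoms. C4 keeps its methylene link to the pyridine ring, C5 keeps its hydrogen, and the ring with the carbonyl group stays as drawn.

The step drawn here, read from left to right, is a 1,3-dipolar cycloaddition of an azomethine imine to an alkyne.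

We optimise the saddle point and the minima on both sides at B3LYP-D3(BJ)/def2-SVP, and every other level that we write up here is a single point on those geometries. Three questions go on the board. How high is the barrier at the level of the optimisation? What reaction energy stands beside it? How far do these numbers differ from level to level?

Unless something else is named, barriers are counted from the separated molecules and given in electronic energy, in the gas phase, at B3LYP-D3(BJ)/def2-SVP.

Let us fill in the level of the optimisation, where the calculation gives a barrier of 4.8 kcal/mol in electronic energy above the separated molecules at B3LYP-D3(BJ)/def2-SVP in the gas phase. Across the whole step we have a -62.3 kcal/mol reaction energy in electronic energy between the separate, relaxed molecules of the two sides at B3LYP-D3(BJ)/def2-SVP in the gas phase.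

Now we swap the basis set and keep the rest of the level, and on those geometries we write a barrier of 9.3 kcal/mol in electronic energy above the separated molecules at B3LYP-D3(BJ)/def2-TZVP//B3LYP-D3(BJ)/def2-SVP in the gas phase. With B3LYP-D3(BJ)/def2-SVP as the reference, B3LYP-D3(BJ)/def2-TZVP//B3LYP-D3(BJ)/def2-SVP gives a barrier, counted from the separated molecules, that is 4.5 kcal/mol higher, in electronic energy in the gas phase. Beside it we write a -53.1 kcal/mol reaction energy in electronic energy between the separate, relaxed molecules of the two sides at B3LYP-D3(BJ)/def2-TZVP//B3LYP-D3(BJ)/def2-SVP in the gas phase.

We stay with that basis set and turn to another functional, which brings us to a barrier of 11.2 kcal/mol in electronic energy above the separated molecules at ωB97X-D/def2-TZVP//B3LYP-D3(BJ)/def2-SVP in the gas phase. With B3LYP-D3(BJ)/def2-SVP as the reference, ωB97X-D/def2-TZVP//B3LYP-D3(BJ)/def2-SVP gives a barrier, counted from the separated molecules, that is 6.4 kcal/mol higher, in electronic energy in the gas phase. The whole step here carries a -60.1 kcal/mol reaction energy in electronic energy between the separate, relaxed molecules of the two sides at ωB97X-D/def2-TZVP//B3LYP-D3(BJ)/def2-SVP in the gas phase.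

The last line on the board belongs to yet another combination of functional and basis set, with a barrier of 13.3 kcal/mol in electronic energy above the separated molecules at B3LYP/6-31G(d)//B3LYP-D3(BJ)/def2-SVP in the gas phase. Next to that barrier we write a -54.4 kcal/mol reaction energy in electronic energy between the separate, relaxed molecules of the two sides at B3LYP/6-31G(d)//B3LYP-D3(BJ)/def2-SVP in the gas phase. With B3LYP-D3(BJ)/def2-SVP as the reference, B3LYP/6-31G(d)//B3LYP-D3(BJ)/def2-SVP gives a barrier, counted from the separated molecules, that is 8.5 kcal/mol higher, in electronic energy in the gas phase.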